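The step is drawn as `N#C[C:7]#[N+:9][N-:5]c1ccccc1.C1COC([C:4]#[N:1])O1>>N#C[c:7]1[n:9][n:5](-c2ccccc2)[c:4](C2OCCO2)[n:1]1`. C7 bears a cyano group and N5 bears a phenyl ring, with N9 between them; N9 carries the positive formal charge and N5 the negative one. In the other molecule C4 is triply bonded to N1. C4 also bears a saturated ring, attached through the ring carbon that stands between its two oxygen atoms.

Two bonds form, C7-N1 and N5-C4. The atoms C7, N9, N5, C4 and N1 then make up one new ring.

The step drawn here, read from left to right, is a 1,3-dipolar cycloaddition of a nitrile imine to a cyano group.

How high is the saddle point of this step? What follows is electronic energy at ωB97M-V/def2-TZVP on geometries from B3LYP-D3(BJ)/def2-SVP in the gas phase, with each barrier counted from the separated molecules, wherever nothing else is named. On that convention the step has a barrier of 3.8 kcal/mol above the separated molecules, in electronic energy at ωB97M-V/def2-TZVP//B3LYP-D3(BJ)/def2-SVP in the gas phase.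

Does that value stay put when the kind of energy changes? Zero-point energy comes in first, and the step then stands at a barrier of 4.1 kcal/mol above the separated molecules, in electronic energy with zero-point energy at ωB97M-V/def2-TZVP//B3LYP-D3(BJ)/def2-SVP in the gas phase. Next comes a barrier of 3.9 kcal/mol above the separated molecules, in enthalpy at ωB97M-V/def2-TZVP//B3LYP-D3(BJ)/def2-SVP in the gas phase.

What happens with free energy? The free energy of activation is the free-energy difference between the transition state and the starting state, the quantity that enters a rate constant. For this step the calculation finds a barrier of 16.9 kcal/mol above the separated molecules, in free energy (harmonic, 1 atm) at ωB97M-V/def2-TZVP//B3LYP-D3(BJ)/def2-SVP in the gas phase.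

What does the treatment of the low modes do? The step then comes out with a barrier of 17.9 kcal/mol above the separated molecules, in free energy (low modes after Grimme, 1 atm) at ωB97M-V/def2-TZVP//B3LYP-D3(BJ)/def2-SVP in the gas phase.

And the standard state? The harmonic treatment now gives a barrier of 15.0 kcal/mol above the separated molecules, in free energy (harmonic, 1 M) at ωB97M-V/def2-TZVP//B3LYP-D3(BJ)/def2-SVP in the gas phase. The low-mode treatment gives a barrier of 16.0 kcal/mol above the separated molecules, in free energy (low modes after Grimme, 1 M) at ωB97M-V/def2-TZVP//B3LYP-D3(BJ)/def2-SVP in the gas phase.

From where is the barrier counted? Every value so far starts at the separated molecules. A second count gives the step a barrier of 9.4 kcal/mol above the complex of the two partners, in electronic energy at ωB97M-V/def2-TZVP//B3LYP-D3(BJ)/def2-SVP in the gas phase. The same saddle point also shows a barrier of 12.2 kcal/mol above the complex of the two partners, in free energy (harmonic, 1 atm) at ωB97M-V/def2-TZVP//B3LYP-D3(BJ)/def2-SVP in the gas phase.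

How far apart do the two zeros lie? The answer comes from the geometry calculation. Counted from the complex of the two partners the barrier in electronic energy at B3LYP-D3(BJ)/def2-SVP in the gas phase is 7.4 kcal/mol higher than counted from the separated molecules. The depth of the complex is no sharp number here: in a double-zeta basis close partners borrow each other's basis functions, and that lowers both the complex and the transition state by a few kcal/mol against the separated molecules.

Where does the step lead? It ends in the product `N#Cc1nc(C2OCCO2)n(-c2ccccc2)n1`. The path has a -83.3 kcal/mol reaction energy between the minima at the two ends of the path, in electronic energy at ωB97M-V/def2-TZVP//B3LYP-D3(BJ)/def2-SVP in the gas phase. It also has a -73.9 kcal/mol reaction energy between the minima at the two ends of the path, in electronic energy at B3LYP-D3(BJ)/def2-SVP in the gas phase.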